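Start with what hangs on the reacting atoms, as drawn: `C[C:4](C)=[O+:7][O-:8].Fc1ccccc1CC[SH:2]>>C[C:4](C)([O:7][OH:8])[S:2]CCc1ccccc1F`. As drawn, from left to right, this step is an addition of the S-H bond of a single thiol molecule across a carbonyl oxide, computed in the gas phase.

In `C[C:4](C)=[O+:7][O-:8]`, the carbonyl oxide, C4 carries two methyl groups and no hydrogen, and a double bond joins it to O7. O7 bears a formal positive charge and has O8 as its other neighbour. O8 is the terminal atom, with a formal negative charge and no hydrogen. Each reactant is neutral overall as drawn, the carbonyl oxide through its pair of opposite formal charges. The other molecule, the thiol `Fc1ccccc1CC[SH:2]`, has S2 at the end of a chain of two methylene groups, and H2 is the one other atom on S2. At its other end the chain is joined to a benzene ring, and the ring carbon next to that junction bears a fluorine atom.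

The product side is one molecule, `C[C:4](C)([O:7][OH:8])[S:2]CCc1ccccc1F`, with no formal charge on any atom. C4-S2 is a new bond, and it links the two reactants. H2 passes from S2 to O8: S2-H2 breaks and O8-H2 forms. C4-O7 drops to a single bond. C4 now has four neighbours: the two methyl carbons, O7 and S2. S2 is now a sulfide sulfur, bonded to C4 and to the chain. O7, O8 and H2 make up a hydroperoxide group on C4.

Both levels are run on one set of geometries, from B3LYP-D3(BJ)/def2-SVP; all energies are electronic energies in the gas phase; each reaction energy is taken between the separate, relaxed molecules of the two sides. This step's reaction energy is -42.9 kcal/mol at B3LYP-D3(BJ)/def2-SVP and -36.6 kcal/mol at B3LYP-D3(BJ)/def2-TZVP: a shift of +6.3 kcal/mol. Over 92 counted steps of this class, the shift has its median at +6.0 kcal/mol; +5.2 kcal/mol to +7.4 kcal/mol holds eight of ten; among those counted, this step lies inside that span. With a further step of this class in hand, add 6.0 kcal/mol to its reaction energy at B3LYP-D3(BJ)/def2-SVP to estimate the one at B3LYP-D3(BJ)/def2-TZVP, give or take 1.4 kcal/mol, that span's farthest reach from its median; that margin is on the change of level alone. Applied to this step, the rule turns -42.9 kcal/mol into -36.9 kcal/mol (plus 6.0 kcal/mol), against -36.6 kcal/mol at B3LYP-D3(BJ)/def2-TZVP, a gap of 0.3 kcal/mol, inside the margin; taken over unchanged, the value at B3LYP-D3(BJ)/def2-SVP would lie 6.3 kcal/mol from the one at B3LYP-D3(BJ)/def2-TZVP.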